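`O=[C:2]=[CH:3]Br.C1COC([CH:4]=[O:8])O1>>O=[C:2]1[C@H:3](Br)[C@@H:4](C2OCCO2)[O:8]1`

`O=[C:2]=[CH:3]Br.FC(F)(F)c1cccc([CH:4]=[O:8])c1>>O=[C:2]1[C@H:3](Br)[C@@H:4](c2cccc(C(F)(F)F)c2)[O:8]1`

The two reactions shown share their class: either one, taken from left to right as drawn, is a [2+2] cycloaddition of a ketene with a carbonyl compound to a beta-lactone.

The 1,3-dioxolan-2-yl member and the 3-(trifluoromethyl)phenyl member start from one and the same ketene, `O=[C:2]=[CH:3]Br`. Its carbon C3 carries bromine and hydrogen, and C2 is the central ketene carbon, bonded to C3 on one side and to oxygen on the other. The second molecule on each left-hand side is an aldehyde, with C4 as its carbonyl carbon and O8 as its carbonyl oxygen. C4 carries one hydrogen and the group that tells the two members apart.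

The right-hand side of each reaction is one molecule with a four-membered ring. That ring runs through C2, C3, C4 and O8. Two bonds form: C3-C4 joins the bromine-bearing ketene carbon to the aldehyde carbon, and C2-O8 joins the central ketene carbon to the aldehyde oxygen. C3-C2 drops to a single bond, and C4-O8 drops to a single bond.

The one changed group is the substituent on C4: a 1,3-dioxolan-2-yl ring in one member and a 3-(trifluoromethyl)phenyl ring in the other. On both sides of each reaction it is bonded directly to C4, an atom whose bonds change. On the right-hand side, that puts it on the four-membered ring, with C3 and O8 as the neighbouring ring atoms. The trifluoromethyl part stands meta to the benzene ring carbon bonded to C4.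

Only the level changes; the reaction energies stay electronic and in the gas phase; one definition serves both members: right-hand side less left-hand side, taken between the separate, relaxed molecules of the two sides; lower means more negative or less positive, and a lower member is named only where the two differ by more than 1.0 kcal/mol; at neither level is a structure relaxed again: reactants and products stand as optimised at B3LYP-D3(BJ)/def2-SVP.

At B3LYP/def2-SVP the reaction energy of the 1,3-dioxolan-2-yl member is -36.7 kcal/mol and that of the 3-(trifluoromethyl)phenyl member -26.1 kcal/mol: the 1,3-dioxolan-2-yl member is lower in reaction energy by 10.6 kcal/mol.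

The 1,3-dioxolan-2-yl member has a reaction energy of -42.1 kcal/mol at B3LYP-D3(BJ)/def2-SVP, the 3-(trifluoromethyl)phenyl member one of -31.7 kcal/mol; the difference comes to 10.4 kcal/mol, and the lower value belongs to the 1,3-dioxolan-2-yl member.

The 3-(trifluoromethyl)phenyl member's reaction energy less the 1,3-dioxolan-2-yl member's equals the energy of an exchange on paper, in which the 3-(trifluoromethyl)phenyl member's reaction runs forwards and the 1,3-dioxolan-2-yl member's backwards.

The step from B3LYP/def2-SVP to B3LYP-D3(BJ)/def2-SVP changes the reaction energy of the 1,3-dioxolan-2-yl member by -5.4 kcal/mol and that of the 3-(trifluoromethyl)phenyl member by -5.6 kcal/mol; the difference was +10.6 kcal/mol and becomes +10.4 kcal/mol: a change of 0.2 kcal/mol.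

For this class the count runs over 461 pairs, which draw on 357 reactions: one reaction energy shifts by 5.4 kcal/mol and a pair's difference by 0.9 kcal/mol (median sizes); in eight pairs out of ten the difference changes by 1.5 kcal/mol at most; a lower member is named at B3LYP/def2-SVP in 396 pairs; at B3LYP-D3(BJ)/def2-SVP that member stays lower in 379, gives way in none, and the call is too close in 17; this pair was itself counted.

For a pair of the class that was not counted, the difference at B3LYP-D3(BJ)/def2-SVP can be put equal to the one at B3LYP/def2-SVP, a rule that is off by 1.5 kcal/mol or less eight times out of ten; the ranking is kept in 379 of 396 ranked pairs; the 0.9 kcal/mol of a difference compares with 5.4 kcal/mol for a reaction energy on its own: at least double; what is measured is the change of level, not the error of either level.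

For this pair the rule is off by 0.2 kcal/mol, a miss within the 1.5 kcal/mol that covers eight pairs in ten; the ranking is the same both times: the 1,3-dioxolan-2-yl member lies lower at B3LYP/def2-SVP and at B3LYP-D3(BJ)/def2-SVP.

How often such an estimate holds was counted on some computed cases of the class; for further cases it may hold less often.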